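In `C[N-:4][N+:6]#[C:2]C(F)(F)F` a trifluoromethyl group sits on C2 and a methyl group on N4, with N6 between these two atoms. In `FC(F)(F)C[C:3]#[CH:7]` a trifluoroethyl group sits on C3, while C7 is the terminal carbon and bears hydrogen. The step as drawn is `C[N-:4][N+:6]#[C:2]C(F)(F)F.FC(F)(F)C[C:3]#[CH:7]>>C[n:4]1[n:6][c:2](C(F)(F)F)[c:3](CC(F)(F)F)[cH:7]1`. The step drawn here, read from left to right, is a 1,3-dipolar cycloaddition of a nitrile imine to an alkyne. The new bonds C2-C3 and N4-C7 join the two molecules, and the product `C[n:4]1[n:6][c:2](C(F)(F)F)[c:3](CC(F)(F)F)[cH:7]1` has a ring of five atoms.

The forecaster reasoned that a small gap between the frontier orbitals of the nitrile imine should make addition to a simple alkyne fast. It argued that the trifluoromethyl group on C2 would make the dipole more electrophilic. It thought the trifluoroethyl group should offer the alkyne little activation. The forecaster judged the orientation drawn here, with C2 meeting the substituted carbon C3, to be the less favoured one. That orientation should cost some extra barrier, but it should stay accessible for so reactive a dipole. The forecaster expected a strongly downhill step, since two pi bonds and the unsaturation of the dipole would be traded for two new single bonds and the stabilisation of an aromatic ring.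

For the energies, unless something else is named, an energy here is an electronic energy at ωB97M-V/def2-TZVP on geometries from B3LYP-D3(BJ)/def2-SVP in the gas phase and a barrier is counted from the separated molecules. The saddle point of this step stands at a barrier that comes to 8.0 kcal/mol above the separated molecules, in electronic energy at ωB97M-V/def2-TZVP//B3LYP-D3(BJ)/def2-SVP in the gas phase. The blind forecast of 13.0 kcal/mol for the barrier in electronic energy above the separated molecules at ωB97M-V/def2-TZVP//B3LYP-D3(BJ)/def2-SVP in the gas phase came out 5.0 kcal/mol too high.

The same saddle point can be quoted in other kinds of energy. With zero-point energy included, the step has a barrier that comes to 8.6 kcal/mol above the separated molecules, in electronic energy with zero-point energy at ωB97M-V/def2-TZVP//B3LYP-D3(BJ)/def2-SVP in the gas phase. The enthalpy of activation is the difference in enthalpy between the saddle point and the separated molecules, with zero-point and thermal terms included. On that scale the step has a barrier that comes to 8.4 kcal/mol above the separated molecules, in enthalpy at ωB97M-V/def2-TZVP//B3LYP-D3(BJ)/def2-SVP in the gas phase. Free energy comes next, with a barrier that comes to 21.8 kcal/mol above the separated molecules, in free energy (harmonic, 1 atm) at ωB97M-V/def2-TZVP//B3LYP-D3(BJ)/def2-SVP in the gas phase. The barrier, counted from the separated molecules, rises by 13.8 kcal/mol when free energy (harmonic, 1 atm) takes the place of electronic energy at B3LYP-D3(BJ)/def2-SVP in the gas phase. The treatment of the low modes after Grimme brings a barrier that comes to 22.4 kcal/mol above the separated molecules, in free energy (low modes after Grimme, 1 atm) at ωB97M-V/def2-TZVP//B3LYP-D3(BJ)/def2-SVP in the gas phase. The change of standard state gives a barrier that comes to 19.9 kcal/mol above the separated molecules, in free energy (harmonic, 1 M) at ωB97M-V/def2-TZVP//B3LYP-D3(BJ)/def2-SVP in the gas phase, and with the Grimme treatment a barrier that comes to 20.6 kcal/mol above the separated molecules, in free energy (low modes after Grimme, 1 M) at ωB97M-V/def2-TZVP//B3LYP-D3(BJ)/def2-SVP in the gas phase.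

The step leads on to the product. The path has a reaction energy of -115.1 kcal/mol between the minima at the two ends of the path, in electronic energy at ωB97M-V/def2-TZVP//B3LYP-D3(BJ)/def2-SVP in the gas phase. It also has a reaction energy of -112.3 kcal/mol between the minima at the two ends of the path, in electronic energy at B3LYP-D3(BJ)/def2-SVP in the gas phase. The two sides show a reaction energy of -118.9 kcal/mol between the separate, relaxed molecules of the two sides, in electronic energy at ωB97M-V/def2-TZVP//B3LYP-D3(BJ)/def2-SVP in the gas phase. The blind forecast of -72.0 kcal/mol for the reaction energy in electronic energy between the separate, relaxed molecules of the two sides at ωB97M-V/def2-TZVP//B3LYP-D3(BJ)/def2-SVP in the gas phase came out 46.9 kcal/mol too high.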